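`C[C@H:1]1[O:5][C:7](=O)[CH2:8][CH:9]=[C:4]1C(=O)C(F)(F)F>>C/[CH:1]=[C:4](\C(=O)C(F)(F)F)[CH:9]=[CH2:8].O=[C:7]=[O:5]`

`COc1cccc([C:4]2=[CH:9][CH2:8][C:7](=O)[O:5][C@H:1]2C)c1>>COc1cccc(/[C:4]([CH:9]=[CH2:8])=[CH:1]\C)c1.O=[C:7]=[O:5]`

Taken from left to right as drawn, the one reaction is a retro-hetero-Diels-Alder loss of carbon dioxide from a 3,6-dihydro-2-pyranone to a diene and so is the other.

One group separates the trifluoroacetyl member from the 3-methoxyphenyl member: the substituent on C4, a trifluoroacetyl group in the one and a 3-methoxyphenyl group in the other. On the left-hand side, each member is one molecule built on a six-membered ring. That ring holds C1, O5, C7, C8, C9 and C4, with a double bond between C9 and C4 and a carbonyl oxygen on C7. On the right-hand side, each member has two molecules: carbon dioxide, which contains C7 and O5, and an open-chain diene, whose chain is C1, C4, C9, C8.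

The bond changes are the same in both members. C8-C7 breaks and C1-O5 breaks, and the ring is gone. C9-C4 drops to a single bond. C8-C9, C4-C1 and O5-C7 each rise to a double bond. The right-hand side joins no pair of atoms that the left-hand side leaves unjoined.

The changed group sits on C4 on both sides, and C4 is itself an atom whose bonds change. On the left it is a ring atom, double-bonded to C9; on the right it is an inner atom of the diene, double-bonded to C1. In the trifluoroacetyl member, C4 carries a carbonyl carbon, which bears the trifluoromethyl group. In the 3-methoxyphenyl member, C4 carries a carbon of the benzene ring, with the methoxy group at the meta position of that ring.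

Right-hand side less left-hand side, taken between the separate, relaxed molecules of the two sides: that is either member's reaction energy; the four reaction energies are electronic energies, computed for the gas phase; structures are not part of the comparison: reactants and products are those optimised at B3LYP-D3(BJ)/def2-SVP for both levels; lower means more negative or less positive, and a lower member is named only where the two differ by more than 1.0 kcal/mol.

At B3LYP/def2-SVP the trifluoroacetyl member shows a reaction energy of 3.9 kcal/mol, the 3-methoxyphenyl member one of 0.5 kcal/mol; the two differ by 3.4 kcal/mol, with the 3-methoxyphenyl member the lower.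

The trifluoroacetyl member's reaction energy at B3LYP-D3(BJ)/def2-SVP amounts to 8.7 kcal/mol, the 3-methoxyphenyl member's to 4.6 kcal/mol, so that the 3-methoxyphenyl member lies 4.1 kcal/mol lower.

Subtracting the trifluoroacetyl member's reaction energy from the 3-methoxyphenyl member's gives the energy of a formal exchange: the 3-methoxyphenyl member's reaction forwards, the trifluoroacetyl member's backwards.

The step from B3LYP/def2-SVP to B3LYP-D3(BJ)/def2-SVP changes the reaction energy of the trifluoroacetyl member by +4.8 kcal/mol and that of the 3-methoxyphenyl member by +4.1 kcal/mol; that takes the difference from -3.4 kcal/mol to -4.1 kcal/mol: a change of 0.7 kcal/mol.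

Within the class (387 counted pairs from 306 reactions), by size, reaction energies shift by 4.5 kcal/mol in the median and differences change by 0.4 kcal/mol; eight in ten differences change by no more than 0.9 kcal/mol; a lower member can be named at B3LYP/def2-SVP in 276 pairs: at B3LYP-D3(BJ)/def2-SVP the same member is lower in 258, the other in none, and the call is too close in 18; that count includes this pair.

In the case of one more pair from this class, no correction is applied: the difference at B3LYP/def2-SVP is taken over at B3LYP-D3(BJ)/def2-SVP, and eight times out of ten that misses by 0.9 kcal/mol or less; of the 276 ranked pairs the ranking survives in 258; the 0.4 kcal/mol of a difference compares with 4.5 kcal/mol for a reaction energy on its own: at least double; the 0.9 kcal/mol reflects how the differences scatter, not how accurate either level is.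

In this pair the difference changes by 0.7 kcal/mol, within the rule's 0.9 kcal/mol; at B3LYP/def2-SVP as at B3LYP-D3(BJ)/def2-SVP, the lower reaction energy belongs to the 3-methoxyphenyl member.

How often such an estimate holds was counted on some computed cases of the class; for further cases it may hold less often.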